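`C[n:4]1[n:7][n:1][c:6](-c2ncco2)[n:5]1`

Reading the drawing: a methyl group sits on N4 and an oxazole ring on C6 of `C[n:4]1[n:7][n:1][c:6](-c2ncco2)[n:5]1`, and the whole change is `C[n:4]1[n:7][n:1][c:6](-c2ncco2)[n:5]1>>C[N-:4][N+:5]#[C:6]c1ncco1.[N:7]#[N:1]`.

As drawn, from left to right, this step is a loss of dinitrogen from a 2-substituted tetrazole to a nitrile imine.

The reactant has a five-membered ring of N4, N7, N1, C6 and N5: four nitrogens and one carbon. N5 stands between the two substituted ring atoms, N4 and C6. The oxazole ring joins C6 through its own carbon flanked by ring oxygen and ring nitrogen. On the other side of the ring, N7 is the neighbour of N4, N1 is the neighbour of C6, and these two unsubstituted nitrogens are bonded to each other.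

Two ring bonds break: C6-N1 and N4-N7. That takes N7 and N1 out of the ring as a pair, and N7-N1 is the triple bond of dinitrogen, `N#N`. The other product, `C[N-:4][N+:5]#[C:6]c1ncco1`, is an open chain: methyl on N4, N4 bonded to N5, N5 bonded to C6, and C6 bonded to the oxazole ring. C6-N5 is drawn as a triple bond there. N4 carries a formal negative charge and N5 a formal positive one, while the reactant as drawn has no formal charges.

The structures are the gas-phase ones throughout, and a solvent model is laid on them in single-point calculations; as its zero a barrier has the reactant at its lowest located minimum; every barrier here is an electronic energy at B3LYP-D3(BJ)/def2-SVP. The barrier of this step is 43.5 kcal/mol in the gas phase, 48.1 kcal/mol in a conductor-like polarizable continuum model of acetonitrile, and the shift is +4.6 kcal/mol. With 274 steps of this class counted, the shift of the barrier has +3.0 kcal/mol as its median and +1.0 kcal/mol to +3.6 kcal/mol as the span of eight in ten; this step belongs to those counted and lies above that span. For a further step that belongs to this class, the class's rule gives that step's barrier in the conductor-like model of acetonitrile as the one in the gas phase plus 3.0 kcal/mol; the margin that goes with the estimate is 2.0 kcal/mol, the span's greatest distance from the median; the margin is on the shift alone, not on how true the continuum model is; with 2.0 kcal/mol of margin on 3.0 kcal/mol, eight cases of ten share the sign of the shift, while its size runs from +1.0 kcal/mol to +3.6 kcal/mol. On the present step 43.5 kcal/mol plus 3.0 kcal/mol comes out at 46.5 kcal/mol, beside 48.1 kcal/mol computed in the conductor-like model of acetonitrile; the two lie 1.6 kcal/mol apart, inside the margin; had nothing been added, 4.6 kcal/mol would lie between the two; the margin goes by the span's longer side, so a step past the end that lies nearer the median may still be inside it.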